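`CCOc1cc[c:9]([O:6]/[C:5](C(F)(F)F)=[N:7]/C)cc1>>CCOc1cc[c:9]([N:7](C)[C:5](C(F)(F)F)=[O:6])cc1`

`C/[N:7]=[C:5](\C(F)(F)F)[O:6][c:9]1ccc(C=O)cc1>>C[N:7]([C:5](C(F)(F)F)=[O:6])[c:9]1ccc(C=O)cc1`

The pair shown is made of two reactions of a single class: from left to right as drawn, a Chapman rearrangement each time.

The single change between the two structures is one substituent on the benzene ring: the ethoxy member has an ethoxy group at the position where the formyl member has a formyl group. On the left-hand side of each reaction stands an aryl imidate, in which the ring carbon C9 is bonded to O6, and C5 is bonded to O6 and doubly bonded to N7. C5 also bears a trifluoromethyl group, and N7 bears a methyl group. On the right-hand side stands a tertiary amide, in which N7 is bonded to the ring carbon C9 and to the carbonyl carbon C5, whose oxygen is O6. The same bonds change in both members. The C9-N7 bond forms, and the C9-O6 bond is lost. C5-N7 drops to a single bond, and O6-C5 rises to a double bond. On both sides of each reaction, the changed group is attached to the ring carbon para to C9, three ring bonds away from that atom. It therefore stands on none of the atoms whose bonds change and next to none of them. The ethoxy group is attached to the ring through its oxygen, and the formyl group through its carbon.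

A reaction energy is, for both members, the difference between the reactant and the product, each at its lowest located minimum, left-hand side subtracted from right-hand side; what is compared throughout is the electronic reaction energy at B3LYP-D3(BJ)/def2-SVP; the four numbers rest on the structures optimised in the gas phase; a difference of 1.0 kcal/mol or less is too close to call; above that, the lower reaction energy is the more negative or less positive one.

In the gas phase, -22.8 kcal/mol is computed as the reaction energy of the ethoxy member, -20.3 kcal/mol as that of the formyl member, so that the ethoxy member lies 2.5 kcal/mol lower.

In a conductor-like polarizable continuum model of toluene the reaction energy of the ethoxy member is -24.4 kcal/mol and that of the formyl member -21.9 kcal/mol; the ethoxy member's reaction energy is the lower of the two, by 2.5 kcal/mol.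

On paper, the formyl member's reaction forwards and the ethoxy member's backwards add up to an exchange, whose energy is the formyl member's reaction energy less the ethoxy member's.

The shifts from the gas phase to the conductor-like model of toluene are -1.6 kcal/mol (the ethoxy member) and -1.6 kcal/mol (the formyl member): the difference stays at +2.5 kcal/mol, the same to the tenth.

For 178 pairs from 132 reactions of the class, 0.2 kcal/mol is the median size of a difference's change, 0.7 kcal/mol that of a reaction energy's shift; in eight pairs out of ten the change is 0.5 kcal/mol or less; a lower member can be named in the gas phase in 67 pairs: in the conductor-like model of toluene the same member is lower in 53, the other in none, and the call is too close in 14; this pair was itself counted.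

In the case of one more pair from this class, take the difference as it stands in the gas phase and use that value in the conductor-like model of toluene: eight pairs out of ten stay within 0.5 kcal/mol; the ranking is kept in 53 of 67 ranked pairs; the 0.2 kcal/mol of a difference compares with 0.7 kcal/mol for a reaction energy on its own: at least double; the accuracy of the continuum model is not what these counts test.

The rule holds exactly here: the difference is the same to the tenth at both settings; the ethoxy member stays the lower member, in the gas phase and in the conductor-like model of toluene.

How often such an estimate holds was counted on some computed cases of the class; for further cases it may hold less often.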